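Start with the reactant, `COc1ccccc1[C:1]([S:4][CH2:5][CH:3]=[CH2:9])=[CH2:6]`. C1 bears an aryl ring with a methoxy group in the ortho position. C1 also holds the methylene end C6 by a double bond, and it is bonded to S4. S4 carries the allyl chain, which runs from the methylene C5 through C3 to the methylene end C9. C6 and C9 bear no groups beyond their hydrogens.

What must change? The drawn reaction is `COc1ccccc1[C:1]([S:4][CH2:5][CH:3]=[CH2:9])=[CH2:6]>>COc1ccccc1[C:1](=[S:4])[CH2:6][CH2:9][CH:3]=[CH2:5]`. C6-C9 forms and S4-C5 breaks. C1-S4 rises to a double bond, and so does C5-C3. C6-C1 drops to a single bond, and so does C3-C9. The product holds a carbon-sulfur double bond at C1 and a new terminal double bond between C5 and C3.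

Where, then, is the fork? The two paths share these bonds, and they go by name alone. On both, the reacting atoms form a ring of six atoms at the transition state. On the boat path these six atoms lie roughly as in the boat form of cyclohexane. On the chair path they lie roughly as in its chair form.

What should separate the two shapes? The forecaster reasoned that the chair would avoid eclipsing along the forming and breaking bonds. It thought that this eclipsing would still cost the boat energy. The forecaster argued that the longer bonds to sulfur would loosen the ring and ease that cost somewhat. It reasoned that the aryl group on C1 would come closer to the allyl chain in the boat. The forecaster judged that the unsubstituted termini C6 and C9 would give the boat no help. The forecaster expected that the chair path would have the lower barrier, by a margin somewhat smaller than for the oxygen analogue.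

For the energies, here the level is ωB97M-V/def2-TZVP//B3LYP-D3(BJ)/def2-SVP in the gas phase, energies are told in electronic energy and a barrier is measured from the reactant at its lowest located minimum, save where something else is named. Turning to the two barriers: the blind forecast that the chair path would have the lower barrier holds: the barrier in electronic energy above the reactant at its lowest located minimum at ωB97M-V/def2-TZVP//B3LYP-D3(BJ)/def2-SVP in the gas phase on the boat path, 31.8 kcal/mol, is higher than that on the chair path, 26.5 kcal/mol. The blind forecast of 4.0 kcal/mol for the gap by which the chair path would lie below the other, both barriers taken in electronic energy above the reactant at its lowest located minimum at ωB97M-V/def2-TZVP//B3LYP-D3(BJ)/def2-SVP in the gas phase, came out 1.3 kcal/mol too small, which counts as a hit.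

How do the two paths stand side by side? The barrier in electronic energy above the reactant at its lowest located minimum at ωB97M-V/def2-TZVP//B3LYP-D3(BJ)/def2-SVP in the gas phase of the chair path lies 5.3 kcal/mol below that of the boat path. In the calculation, the chair path is favoured over the boat path, of the paths computed. A second pair of barriers stands beside these: the barrier in electronic energy above the reactant at its lowest located minimum at B3LYP-D3(BJ)/def2-SVP in the gas phase on the chair path, 19.1 kcal/mol, is lower than that on the boat path, 23.9 kcal/mol.

How far have the bonds come at the saddle points? The charges are IAO charges and the bond orders are of Wiberg's kind, in the IAO basis, at B3LYP-D3(BJ)/def2-SVP. The transition state is central in both paths. On the chair path in particular, at the chair transition state, S4-C5 and C6-C9 are about equally far along.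

What of the charges on the carbon atoms? The two paths are about the same in the charge on C6, the charge on C5 and the charge on C9, all at the transition state.

That leaves the geometry of the ring. The optimised boat structure has lengths of 2.20 Å for C6-C9 and 2.41 Å for S4-C5 at the boat transition state. Its chair counterpart has lengths of 2.11 Å for C6-C9 and 2.30 Å for S4-C5 at the chair transition state.

Does the barrier go along with the C6-C9 distance at the transition state?

In this pair the lower barrier in electronic energy above the reactant at its lowest located minimum at ωB97M-V/def2-TZVP//B3LYP-D3(BJ)/def2-SVP in the gas phase goes with the shorter C6-C9 distance at the transition state.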